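Student: What happens to this ketene when it closes on itself, and how high is the barrier of that step?

Tutor: Start from the drawing and from the groups on the reacting atoms: `C[C:2](=[C:1]=O)/[C:3](C)=[CH:7]/C>>C[C@@:2]12[C:1](=O)[C@:3]1(C)[C@H:7]2C`. In this step, as in every member of its class, two carbon-carbon bonds form and two carbon-carbon double bonds become single bonds; the members are steps that start from one molecule, all from a public data set and recomputed here. For the class it counts which bonds change and which of them share an atom, nothing else in the molecule; no member has more than 9 non-hydrogen atoms. The reactant is a ketene, and C1 is its carbonyl carbon, bonded to the oxygen and joined by a double bond to C2. C2 bears a methyl group and is joined by a single bond to C3. C3 bears a methyl group of its own and a double bond to C7. C7, at the end of the chain, bears one hydrogen and a third methyl group. The four labelled carbons therefore form an unbranched chain, C1, C2, C3, C7, with the two double bonds at its ends. Across this chain, C2-C7 forms and C3-C1 forms. C2-C1 drops to a single bond, and C3-C7 drops to a single bond. The product, `C[C@H:7]1[C@:2]2(C)[C:1](=O)[C@:3]12C`, is a bicyclic ketone in which two three-membered rings share the bond between C2 and C3. C1 is now a ketone carbon bonded to both C2 and C3, and C7 is bonded to the same pair while keeping its hydrogen and methyl group.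

Barriers from the minimum at the reactant end of the path, in electronic energy, in the gas phase, on geometries optimised at B3LYP-D3(BJ)/def2-SVP. 58.2 kcal/mol at B3LYP/def2-SVP, 58.4 kcal/mol at B3LYP-D3(BJ)/def2-SVP: this step's barrier moves by +0.2 kcal/mol between the two. For that change the class's median is -0.3 kcal/mol over 53 steps computed alike; eight of ten lie between -1.6 kcal/mol and +0.1 kcal/mol; this step lies over the upper end of that span. In the median the class hardly moves, by -0.3 kcal/mol: what matters is the allowance; what carries over to a next step computed alike is the barrier at B3LYP/def2-SVP plus the class's median, with an allowance of 1.3 kcal/mol, as an estimate of the barrier at B3LYP-D3(BJ)/def2-SVP: in the class itself that held for eight of ten or more of the steps. With nothing added this step's barriers at B3LYP/def2-SVP and at B3LYP-D3(BJ)/def2-SVP lie 0.2 kcal/mol apart; adding the median gives 57.9 kcal/mol and leaves 0.5 kcal/mol: within the allowance; for this one step adding the median widens the miss; the allowance is the greater distance from the median to an end of the span, so a step past the end nearer the median may still lie within it. This step belongs to the 53 steps counted.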